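Which groups sit on the reacting atoms? Take the 4-chlorophenyl member, drawn with its labels as `Clc1ccc([C:4]#[N+:2][S-:9])cc1.c1csc([CH:6]=[CH2:7])n1>>Clc1ccc([C:4]2=[N:2][S:9][CH2:7][C@H:6]2c2nccs2)cc1`. One reactant, `[S-:9][N+:2]#[C:4]c1ccc(Cl)cc1`, holds a chain of three atoms: C4 bears the ring and is triply bonded to N2, which carries a formal positive charge, and N2 is bonded to S9, which carries a formal negative charge. The other reactant, `[CH2:7]=[CH:6]c1nccs1`, is a thiazole ring with a vinyl group on the ring carbon between its nitrogen and its sulfur. C6 is the vinyl carbon bonded to that ring and bears one hydrogen. C7 is the terminal methylene end.

Which bonds change? Two bonds form, C4-C6 and S9-C7. C6-C7 drops to a single bond, and C4-N2, triple as drawn in the reactant, is a double bond as drawn in the product. The product `Clc1ccc(C2=NSC[C@H]2c2nccs2)cc1` holds a new five-membered ring, with the thiazole ring attached to it as a substituent.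

What differs from member to member? Only the group on C4. The vinylthiazole reactant is the same throughout, and the reacting atoms keep their labels. The four varied reactants are `[S-:9][N+:2]#[C:4]c1ccc(Cl)cc1`, `Fc1ccccc1[C:4]#[N+:2][S-:9]`, `COC(=O)C[C:4]#[N+:2][S-:9]` and `CCC[C:4]#[N+:2][S-:9]`. As drawn, they fall into two pairs. In the 4-chlorophenyl and 2-fluorophenyl members a benzene ring is bonded directly to C4. The chlorine stands on the ring carbon opposite the point of attachment, and the fluorine stands on the ring carbon next to it. In the (methoxycarbonyl)methyl and propyl members a saturated carbon is bonded to C4. The (methoxycarbonyl)methyl group places an ester one methylene away from C4, and the propyl group is a plain chain of three carbons.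

What would the structures lead one to expect of the barriers? The forecaster pictured the three-atom chain as a dipole. The forecaster reasoned that the thiazole ring would lower the empty orbital of the alkene, so that the filled orbital of the dipole would control the reaction. The barrier should also depend on how much stabilization the dipole would lose as it bends. A propyl group was expected to release electrons mildly and to leave the dipole unstabilized, which should give the lowest barrier. The ester of the (methoxycarbonyl)methyl group should withdraw electrons inductively and make the dipole a slightly weaker partner, and that would place this member second. The forecaster argued that the two benzene rings would conjugate with the carbon-nitrogen triple bond, and that giving up this stabilization on bending would raise the barrier. The ortho fluorine was mistakenly expected to twist its ring and weaken the conjugation, while the 4-chlorophenyl ring should stay planar and conjugated; in fact the chain is linear in the reactant, so neither ring can twist out of conjugation with it. The forecaster concluded that the barriers would rise from propyl through (methoxycarbonyl)methyl and 2-fluorophenyl to 4-chlorophenyl.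

How high are the four barriers, then? Unless something else is named, an energy here is an electronic energy at ωB97M-V/def2-TZVP on geometries from B3LYP-D3(BJ)/def2-SVP in the gas phase, and a barrier is counted from the separated molecules. The blind forecast that the barriers would rise in the order the propyl member, the (methoxycarbonyl)methyl member, the 2-fluorophenyl member and the 4-chlorophenyl member does not hold: in rising order of the barrier in electronic energy above the separated molecules at ωB97M-V/def2-TZVP//B3LYP-D3(BJ)/def2-SVP in the gas phase: the (methoxycarbonyl)methyl member, 1.7 kcal/mol; the propyl member, 3.2 kcal/mol; the 2-fluorophenyl member, 4.3 kcal/mol, and the 4-chlorophenyl member, 5.3 kcal/mol, about the same. Across the series the calculation finds a range of 3.6 kcal/mol between the lowest and the highest value of the barrier in electronic energy above the separated molecules at ωB97M-V/def2-TZVP//B3LYP-D3(BJ)/def2-SVP in the gas phase in the series.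

Now the reaction energies, taken one member at a time. The ring closure comes out with a reaction energy for the 4-chlorophenyl member of -51.6 kcal/mol in electronic energy between the separate, relaxed molecules of the two sides at ωB97M-V/def2-TZVP//B3LYP-D3(BJ)/def2-SVP in the gas phase. Its fluorine-bearing counterpart comes with a reaction energy for the 2-fluorophenyl member of -50.6 kcal/mol in electronic energy between the separate, relaxed molecules of the two sides at ωB97M-V/def2-TZVP//B3LYP-D3(BJ)/def2-SVP in the gas phase. On the saturated side stands a reaction energy for the (methoxycarbonyl)methyl member of -53.7 kcal/mol in electronic energy between the separate, relaxed molecules of the two sides at ωB97M-V/def2-TZVP//B3LYP-D3(BJ)/def2-SVP in the gas phase. Beside it stands a reaction energy for the propyl member of -49.2 kcal/mol in electronic energy between the separate, relaxed molecules of the two sides at ωB97M-V/def2-TZVP//B3LYP-D3(BJ)/def2-SVP in the gas phase. Does the reaction energy go along with the barrier here?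

Among the four members, in three of the five pairs that differ in both, the lower barrier in electronic energy above the separated molecules at ωB97M-V/def2-TZVP//B3LYP-D3(BJ)/def2-SVP in the gas phase goes with the lower reaction energy between the separate, relaxed molecules of the two sides, in the other two with the higher: the two do not go one way together.

The next question concerns the transition states themselves: how far have the bonds come there? The charges are IAO charges and the bond orders are of Wiberg's kind, in the IAO basis, at B3LYP-D3(BJ)/def2-SVP. The transition state is early in all four members. The optimised structures of the two members with a benzene ring have C4-C6 at 2.30 Å at the transition state of the 4-chlorophenyl member and C4-C6 at 2.27 Å at the transition state of the 2-fluorophenyl member. Those of the two members with a saturated carbon on C4 have C4-C6 at 2.27 Å at the transition state of the (methoxycarbonyl)methyl member and C4-C6 at 2.27 Å at the transition state of the propyl member. In bond order, the two forming bonds have made 31% of their change in bond order on average at the transition state of the 4-chlorophenyl member, and the two forming bonds have made 32% of their change in bond order on average at the transition state of the 2-fluorophenyl member. For the saturated pair, the two forming bonds have made 31% of their change in bond order on average at the transition state of the (methoxycarbonyl)methyl member, and the two forming bonds have made 32% of their change in bond order on average at the transition state of the propyl member.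

How evenly do the two new bonds share that change? The benzene-bearing pair comes with a synchronicity of 0.90 at the transition state of the 4-chlorophenyl member and a synchronicity of 0.87 at the transition state of the 2-fluorophenyl member. The saturated pair comes with a synchronicity of 0.89 at the transition state of the (methoxycarbonyl)methyl member and a synchronicity of 0.88 at the transition state of the propyl member.

What do the atoms of the three-atom chain carry at this point? Start at the atom that bears the varied group. The two benzene-bearing members show C4 with a charge of 0.12 e at the transition state of the 4-chlorophenyl member and C4 with a charge of 0.12 e at the transition state of the 2-fluorophenyl member. The saturated pair shows C4 with a charge of 0.14 e at the transition state of the (methoxycarbonyl)methyl member and C4 with a charge of 0.14 e at the transition state of the propyl member. At the other end of the chain, the sulfur of the benzene-bearing members appears as S9 with a charge of 0.08 e at the transition state of the 4-chlorophenyl member and S9 with a charge of 0.08 e at the transition state of the 2-fluorophenyl member. In the saturated pair the calculation has S9 with a charge of 0.06 e at the transition state of the (methoxycarbonyl)methyl member and S9 with a charge of 0.04 e at the transition state of the propyl member.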